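On seeing `FC(F)(F)c1cccc[n:5]1.C[C:9](=[O:7])[O:6][OH:4]>>FC(F)(F)c1cccc[n+:5]1[O-:4].C[C:9]([OH:7])=[O:6]`, the forecaster thought of the lone pair on N5 attacking the terminal oxygen O4.

As drawn, from left to right, this step is an oxidation of a pyridine at nitrogen to its N-oxide by a peracid.

Partner A is `FC(F)(F)c1cccc[n:5]1`, which bears N5, and partner B is `C[C:9](=[O:7])[O:6][OH:4]`, which bears O4, O6, O7, H4 and C9. Read from the drawing, partner A carries a trifluoromethyl group on the ring carbon next to N5. In partner B, O4 bears H4 and is joined to O6, and O6 is joined to C9, which also bears O7. N5-O4 and H4-O7 are the new bonds, and O4-H4 and O4-O6 are lost. O6-C9 rises to a double bond and C9-O7 drops to a single bond. The oxygen O4 thus passes from O6 to N5, and the hydrogen H4 passes from O4 to O7.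

How hard should the attack be? The forecaster judged partner A a poor nucleophile. It reasoned that the trifluoromethyl group would pull electron density out of the ring and leave the lone pair on N5 less available. That weakness should raise the barrier relative to an unsubstituted pyridine.

What should the transition state look like? The forecaster expected H4 to stay largely bound to O4 and the new contact to O7 to remain long. O4-H4 should be only mildly stretched. The weakened nucleophile should push the oxygen-oxygen stretching toward the product side. The forecaster concluded that the transition state would be central, with O4-O6 substantially elongated and the proton only partly moved.

What kind of path joins the two sides? The path has a single stage, and its saddle point carries a single imaginary frequency of 460i cm-1. O4-O6 makes up 43% of the stretching of the four forming and breaking bonds in the imaginary mode, and N5-O4 makes up 41% of the stretching of the four forming and breaking bonds in the imaginary mode. Turning to the two bonds at H4, H4-O7 makes up 12% of the stretching of the four forming and breaking bonds in the imaginary mode, and O4-H4 makes up 4% of the stretching of the four forming and breaking bonds in the imaginary mode.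

Where does H4 stand at the saddle point? Partner B starts with O4-H4 at 1.00 Å at the reactant end of the path, and the optimised saddle point has O4-H4 at 1.04 Å at the transition state. The forecast of 1.05 Å for O4-H4 was 0.01 Å too long, which counts as a hit.

On the receiving side of the proton, the calculation has H4-O7 at 1.50 Å, on the way to H4-O7 at 0.99 Å at the product end of the path. The blind forecast of 1.50 Å for H4-O7 at the transition state was exactly right, which counts as a hit.

The bonds between the heavy atoms are the next question. The peroxide link begins with O4-O6 at 1.43 Å at the reactant end of the path and reaches O4-O6 at 1.94 Å at the transition state. The new link to the ring has N5-O4 at 1.75 Å, and it ends with N5-O4 at 1.27 Å at the product end of the path.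

How much energy is at stake? Energies are given in electronic energy at ωB97M-V/def2-TZVP//B3LYP-D3(BJ)/def2-SVP in the gas phase, unless something else is named, and a barrier is counted from the separated molecules. The step as a whole comes with a reaction energy of -17.4 kcal/mol in electronic energy between the separate, relaxed molecules of the two sides at ωB97M-V/def2-TZVP//B3LYP-D3(BJ)/def2-SVP in the gas phase.

What does the climb cost each partner? The 1.6 kcal/mol of electronic energy to distort partner A, the 37.8 kcal/mol of electronic energy to distort partner B and the electronic interaction energy of -22.3 kcal/mol between them add up to the barrier of 17.1 kcal/mol in electronic energy above the separated molecules at B3LYP-D3(BJ)/def2-SVP in the gas phase.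

How does a surrounding medium act on the climb? Going from the gas phase to the SMD (solvation model based on density) continuum model of acetonitrile at B3LYP-D3(BJ)/def2-SVP, in electronic energy, lowers the barrier, counted from the separated molecules, by 5.3 kcal/mol. In the second medium, going from the gas phase to the SMD (solvation model based on density) continuum model of toluene at B3LYP-D3(BJ)/def2-SVP, in electronic energy, lowers the barrier, counted from the separated molecules, by 2.6 kcal/mol.

How high is the climb across the methods? With the saddle point and the minima on both sides kept as optimised at B3LYP-D3(BJ)/def2-SVP, the barrier in electronic energy above the separated molecules in the gas phase comes to 17.1 kcal/mol at B3LYP-D3(BJ)/def2-SVP, 20.1 kcal/mol at B3LYP/6-31G(d), 31.2 kcal/mol at M06-2X/def2-TZVP, 25.3 kcal/mol at ωB97X-D/6-311+G(d,p) and 27.7 kcal/mol at ωB97M-V/def2-TZVP. The blind forecast of 22.0 kcal/mol for the barrier in electronic energy above the separated molecules at ωB97M-V/def2-TZVP//B3LYP-D3(BJ)/def2-SVP in the gas phase was 5.7 kcal/mol too low.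

Which way does charge move on the climb? By bond order is meant the Wiberg bond order in the IAO basis, by charge the IAO charge, at B3LYP-D3(BJ)/def2-SVP. Partner A has given up 0.46 e of charge at the transition state, and partner B has taken up 0.46 e of charge at the transition state. The ring nitrogen goes from -0.23 e on N5 at the reactant end of the path to 0.00 e on N5 at the transition state. The oxygen on its way to the ring has -0.36 e on O4 at the reactant end of the path and -0.38 e on O4 at the transition state. The oxygen that stays on C9 by way of the old peroxide link has -0.18 e on O6 at the reactant end of the path and -0.41 e on O6 at the transition state. The oxygen that receives the proton has -0.45 e on O7 at the reactant end of the path and -0.53 e on O7 at the transition state.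

How far has each bond come at the saddle point? The two new bonds show a bond order of 0.54 for N5-O4 and a bond order of 0.22 for H4-O7. The two bonds on their way out show a bond order of 0.64 for O4-H4 and a bond order of 0.40 for O4-O6. Around C9, the optimised structure has a bond order of 1.41 for O6-C9 and a bond order of 1.50 for C9-O7. O4-O6 stands at 59% of its change in bond order, and N5-O4 stands at 40% of its change in bond order. H4-O7 stands at 29% of its change in bond order, and O4-H4 stands at 14% of its change in bond order. Along the path O4-O6 changes before O4-H4, and along the path H4-O7 lags behind O4-O6. The four forming and breaking bonds have made 36% of their change in bond order on average at the transition state, with a synchronicity of 0.74 at the transition state. The blind forecast that the transition state would be central does not hold: this is an early transition state.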